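`C=C/[CH:2]=[N+:8](/C)[O-:9].CO[C:1]#[CH:5]>>C=C[C@H:2]1[N:8](C)[O:9][C:1](OC)=[CH:5]1`

`C=C/[CH:2]=[N+:8](/C)[O-:9].C1CC1[C:1]#[CH:5]>>C=C[C@H:2]1[N:8](C)[O:9][C:1](C2CC2)=[CH:5]1`

One class holds both reactions shown: taken from left to right as drawn, either one is a 1,3-dipolar cycloaddition of a nitrone to an alkyne.

The nitrone on the left-hand side is the same in the methoxy member and the cyclopropyl member: C2 is double-bonded to N8, C2 carries a vinyl group, N8 carries a methyl group and O9, and the drawing puts a plus charge on N8 and a minus charge on O9. Beside it stands a terminal alkyne with the triple bond C1-C5, a hydrogen on C5 and the varied group on C1. The right-hand side of each reaction is one molecule, built around a five-membered ring of C2, N8, O9, C1 and C5. Two bonds form, C2-C5 and O9-C1, and they close that ring. C2-N8 drops to a single bond, C1-C5 is drawn as a double bond on the right-hand side, and the two formal charges are gone. One group differs between the members. The methoxy member has a methoxy group, joined through its oxygen, and the cyclopropyl member has a cyclopropyl ring, joined through one of its carbons. On both sides of each reaction, that group sits directly on C1, one of the atoms whose bonds change.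

Only the level changes; the reaction energies stay electronic and in the gas phase; for both members the reaction energy is taken between the separate, relaxed molecules of the two sides, right-hand side less left-hand side; reaction energies are ranked with their signs, the more negative being the lower, and not ranked at 1.0 kcal/mol or less apart; reactants and products keep the structures optimised at B3LYP-D3(BJ)/def2-SVP, at whichever level their energy is computed.

At M06-2X/def2-TZVP the reaction energy of the methoxy member is -51.5 kcal/mol and that of the cyclopropyl member -42.9 kcal/mol; the difference comes to 8.6 kcal/mol, and the lower value belongs to the methoxy member.

The methoxy member's reaction energy at ωB97M-V/def2-TZVP amounts to -55.5 kcal/mol, the cyclopropyl member's to -46.7 kcal/mol; the methoxy member's reaction energy is the lower of the two, by 8.8 kcal/mol.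

On paper, the cyclopropyl member's reaction forwards and the methoxy member's backwards add up to an exchange, whose energy is the cyclopropyl member's reaction energy less the methoxy member's.

As the level changes, the methoxy member's reaction energy shifts by -4.0 kcal/mol, the cyclopropyl member's by -3.8 kcal/mol; with its sign, the difference is +8.6 kcal/mol before and +8.8 kcal/mol after the change, 0.2 kcal/mol apart.

For 474 counted pairs from 451 reactions of the class, signs aside, the median is 2.8 kcal/mol for a reaction energy's shift and 0.3 kcal/mol for a difference's change, and 0.6 kcal/mol bounds the change in eight pairs out of ten; a lower member is named at M06-2X/def2-TZVP in 319 pairs; at ωB97M-V/def2-TZVP that member stays lower in 298, gives way in none, and the call is too close in 21; the pairs counted for the class include this pair.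

For one more pair from the class, no correction is applied: the difference at M06-2X/def2-TZVP is taken over at ωB97M-V/def2-TZVP, and eight times out of ten that misses by 0.6 kcal/mol or less; the ranking is kept in 298 of 319 ranked pairs; one reaction energy alone shifts by 2.8 kcal/mol in the median, at least double the 0.3 kcal/mol of a difference; the 0.6 kcal/mol reflects how the differences scatter, not how accurate either level is.

Carried over unchanged, this pair's difference would be off by 0.2 kcal/mol, within the 0.6 kcal/mol allowed; at M06-2X/def2-TZVP as at ωB97M-V/def2-TZVP, the lower reaction energy belongs to the methoxy member.

How often such an estimate holds was counted on some computed cases of the class; for further cases it may hold less often.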